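`O=[N+]([O-])[C:2](COC/[CH:9]=[CH:6]/[CH:5]=[CH2:4])=[CH2:8]`

A nitro group sits directly on C2 in this substrate, as the step drawn here shows: `O=[N+]([O-])[C:2](COC/[CH:9]=[CH:6]/[CH:5]=[CH2:4])=[CH2:8]>>O=[N+]([O-])[C@@:2]12COC[C@@H:9]1[CH:6]=[CH:5][CH2:4][CH2:8]2`. C2 is double-bonded to C8, a methylene end with two hydrogens and no other group on it. The third link from C2 is a methylene, which leads through an ether oxygen and a second methylene to C9. Three atoms therefore tie C2 to C9. C9 carries one hydrogen and is double-bonded to C6. C6 is single-bonded to C5, and C5 is double-bonded to C4, a second methylene end. C5 and C6 carry one hydrogen each, and no group other than hydrogen sits on C4, C5 or C6.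

As drawn, from left to right, this step is an intramolecular Diels-Alder reaction.

Two bonds form: C4-C8 joins the two methylene ends, and C9-C2 joins the tied carbons. C8-C2 drops to a single bond, and so do C6-C9 and C4-C5, while C5-C6 rises to a double bond. The nitro group stays on C2, which now has bonds to three carbons and to the nitrogen of the nitro group. The product as drawn has a six-membered ring of carbon atoms with one double bond, fused to a five-membered ring that holds the oxygen.

Now for the calculation. Unless the sentence names something else, read every energy as electronic energy at B3LYP-D3(BJ)/def2-SVP in the gas phase and every barrier as measured from the minimum at the reactant end of the path. Charges are IAO charges and bond orders are Wiberg bond orders in the IAO basis.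

Where does the transition state lie? 41% of the stretch of the path in which the bonds change lies before the transition state. The path runs in one stage. The bonds to look at are C4-C8 and C9-C2. 41% of the way along the stretch of the path in which the bonds change, the electronic energy at B3LYP-D3(BJ)/def2-SVP in the gas phase lies 13.3 kcal/mol above the minimum at the reactant end of the path; C4-C8 measures 2.15 Å (bond order 0.41), C9-C2 measures 2.38 Å (0.24).

How high is the barrier? The calculation gives a 13.3 kcal/mol barrier in electronic energy above the minimum at the reactant end of the path at B3LYP-D3(BJ)/def2-SVP in the gas phase. Beside it stands an 18.4 kcal/mol barrier in electronic energy above the minimum at the reactant end of the path at ωB97M-V/def2-TZVP//B3LYP-D3(BJ)/def2-SVP in the gas phase.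

How far have the bond changes come at the transition state? Judged by how far the bond changes have come at the transition state, 32% on average (under 40% early, over 60% late), the transition state is early; the per cent of the stretch says where it lies on the way, which is another measure. At the saddle point the two atoms on C9 and C2 that lie in neither ring are on the same side of C9-C2, and the ring fusion is cis.

How do C4-C8 and C9-C2 stand further along the stretch? 73% of the way along the stretch of the path in which the bonds change, the electronic energy at B3LYP-D3(BJ)/def2-SVP in the gas phase lies 6.2 kcal/mol below the minimum at the reactant end of the path; C4-C8 measures 1.71 Å (bond order 0.89), C9-C2 measures 2.06 Å (0.67). At 73% of that stretch the path is not yet at its end: the energy there lies 35.9 kcal/mol above the minimum at the product end of the path. For the whole step, the computed result is a -42.1 kcal/mol reaction energy in electronic energy between the minima at the two ends of the path at B3LYP-D3(BJ)/def2-SVP in the gas phase.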